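Frontier orbitals go down here, then the drawing. Partner A is `[CH2:7]=[S+:6][O-:2]`, which bears O2, S6 and C7, and partner B is `C[C:4]#[C:1]C=O`, which bears C1 and C4. Partner A has the HOMO of partner A at -7.3 eV at B3LYP-D3(BJ)/def2-SVP and the LUMO of partner A at -2.3 eV at B3LYP-D3(BJ)/def2-SVP. Partner B has the HOMO of partner B at -7.4 eV at B3LYP-D3(BJ)/def2-SVP and the LUMO of partner B at -1.8 eV at B3LYP-D3(BJ)/def2-SVP. Each filled orbital can pair with the empty orbital of the other molecule, one pairing for each direction of electron flow. Which pairing sits closer? The gap from the HOMO of partner B to the LUMO of partner A at B3LYP-D3(BJ)/def2-SVP, 5.1 eV, is smaller than the gap from the HOMO of partner A to the LUMO of partner B at B3LYP-D3(BJ)/def2-SVP, 5.4 eV.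

Now the whole step as drawn: `[CH2:7]=[S+:6][O-:2].C[C:4]#[C:1]C=O>>C[C:4]1=[C:1](C=O)[CH2:7][S:6][O:2]1`. The step drawn here, read from left to right, is a 1,3-dipolar cycloaddition of a sulfine (a thiocarbonyl oxide) to an alkyne.

Reading the drawing: C7 is the methylene end of partner A and is bonded to S6, and S6 carries O2, with a formal plus on sulfur and a formal minus on oxygen. In partner B, C4 bears the methyl group, C1 bears the formyl group, and a triple bond joins them. Two bonds form, C7-C1 and O2-C4, and O2, S6, C7, C1 and C4 close into a ring of five atoms. C7-S6 drops to a single bond. C1-C4 is triple on the left and double on the right. Open questions: do the two new bonds move in step, where does the saddle point lie between the two ends, how high is it, and where does the step finish?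

The bond orders are of Wiberg's kind, in the IAO basis and the charges are IAO charges, at B3LYP-D3(BJ)/def2-SVP. The saddle point shows C7-C1 at 2.12 Å and O2-C4 at 2.33 Å at the transition state. Along the path C7-C1 changes before O2-C4. The optimised structure has a C7-C1 bond order of 0.37 at the transition state and an O2-C4 bond order of 0.24. C7-C1 has covered 37% of the way to its product bond order, and O2-C4 has covered 21% of the way to its product bond order. The bonds inside the partners stand at a C7-S6 bond order of 1.38, a C1-C4 bond order of 2.32 and an S6-O2 bond order of 1.18. The transition state is early, and along the path the bonds change in one stage.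

Which partner actually gives electrons on the way up? Partner B has given up 0.03 e of charge at the transition state, and partner A has taken up 0.03 e of charge at the transition state.

How high is the saddle point, then? The level is ωB97M-V/def2-TZVP//B3LYP-D3(BJ)/def2-SVP in the gas phase and the energies are given in electronic energy, unless something else is named; a barrier is counted from the separated molecules. The calculation gives a barrier in electronic energy above the separated molecules at ωB97M-V/def2-TZVP//B3LYP-D3(BJ)/def2-SVP in the gas phase that comes to 17.8 kcal/mol. And the end of the step? The path arrives at a reaction energy in electronic energy between the separate, relaxed molecules of the two sides at ωB97M-V/def2-TZVP//B3LYP-D3(BJ)/def2-SVP in the gas phase that comes to -60.9 kcal/mol.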